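What can be read off the drawing before anything is computed? In `CC[N+:9](=[CH2:8])[O-:5]` the carbon end C8 carries two hydrogens, O5 bears a negative formal charge, and N9 between them bears a positive formal charge and the ethyl group. In `C1[CH:1]=[CH:7]1` the reacting carbons C1 and C7 each carry one hydrogen. They are joined by the double bond of a three-membered ring, and the third ring atom is a methylene carbon.

Which bonds have to change? Two bonds form, C8-C1 and O5-C7. C8-N9 drops to a single bond, and C1-C7 drops to a single bond as well. The product has a five-membered ring of N9, C8, C1, C7 and O5, fused at C1-C7 to the three-membered ring.

Is there more than one way to get there? There are two, and both make the same bonds between the same atoms. What separates them is a name. The endo path is `CC[N+:9](=[CH2:8])[O-:5].C1[CH:1]=[CH:7]1>>CC[N:9]1[CH2:8][C@H:1]2C[C@H:7]2[O:5]1`, and the exo path is `CC[N+:9](=[CH2:8])[O-:5].C1[CH:1]=[CH:7]1>>CC[N:9]1[CH2:8][C@@H:1]2C[C@@H:7]2[O:5]1`. Their products, `CC[N:9]1[CH2:8][C@H:1]2C[C@H:7]2[O:5]1` and `CC[N:9]1[CH2:8][C@@H:1]2C[C@@H:7]2[O:5]1`, are drawn as mirror images, but the hand drawn at C1 and C7 is arbitrary, since each path gives both enantiomers.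

What might set the two paths apart? The forecaster reasoned that C8 with its two hydrogens would make no demand on space. It reasoned that any such demand would lie at N9 with its ethyl group. The forecaster pictured the methylene hydrogens pushed toward that nitrogen and its ethyl chain on the endo path. On the exo path those hydrogens should face empty space. The forecaster judged that cyclopropene would offer the endo shape no compensating attraction. It assumed that the energy released from the ring would be equal on both paths. The forecaster expected that the exo path would have the lower barrier.

The level is ωB97M-V/def2-TZVP//B3LYP-D3(BJ)/def2-SVP in the gas phase and the energies are given in electronic energy, unless something else is named; a barrier is counted from the separated molecules. On the barriers, the blind forecast that the exo path would have the lower barrier does not hold: the barrier in electronic energy above the separated molecules at ωB97M-V/def2-TZVP//B3LYP-D3(BJ)/def2-SVP in the gas phase on the exo path, 5.9 kcal/mol, and that on the endo path, 6.5 kcal/mol, are about the same.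

Two barrier values alone say nothing of the structures behind them, so what do the saddle points look like? At each one the reacting atoms form a ring of five atoms. By bond order is meant the Wiberg bond order in the IAO basis, at B3LYP-D3(BJ)/def2-SVP. The endo path reaches its saddle point with lengths of 2.26 Å for C8-C1 and 2.22 Å for O5-C7 at the endo transition state. The exo path comes to lengths of 2.32 Å for C8-C1 and 2.22 Å for O5-C7 at the exo transition state.

Distances alone leave open how far each new bond has come. For the endo path, C8-C1 and O5-C7 are about equally far along at the endo transition state. For the exo path, C8-C1 and O5-C7 are about equally far along at the exo transition state. And where do these saddle points stand between the reactants and the product? The transition state is early in both paths.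

What gap separates the two barriers? The barrier in electronic energy above the separated molecules at ωB97M-V/def2-TZVP//B3LYP-D3(BJ)/def2-SVP in the gas phase of the endo path and that of the exo path lie 0.6 kcal/mol apart, which counts as about the same. Does that gap pick out one path? The exo path and the endo path lie too close to name a winner.

Which measures of the two saddle points can be set side by side? Among the distances, C8-C1 at the endo transition state, 2.26 Å, is shorter than that bond at the exo transition state, 2.32 Å. For the remaining measures, the two paths are about the same in the O5-C7 distance, the share of its change in bond order that C8-C1 has made and the share of its change in bond order that O5-C7 has made, all at the transition state.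

Does the product side separate the paths? The reaction energy in electronic energy between the separate, relaxed molecules of the two sides at ωB97M-V/def2-TZVP//B3LYP-D3(BJ)/def2-SVP in the gas phase on the exo path, -58.9 kcal/mol, and that on the endo path, -58.9 kcal/mol, are about the same.

One check remains: how far do the barriers hang on the method? The barrier in electronic energy above the separated molecules at B3LYP-D3(BJ)/def2-SVP in the gas phase on the exo path, 1.6 kcal/mol, and that on the endo path, 1.9 kcal/mol, are about the same.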